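Notes to self on this step, with the whole reaction as drawn: `n1(C(/[CH:7]=[CH:4]/c2ccoc2)=O)oc(cc1=O)C.C1[CH:6]=[CH:2][CH:8]=[CH:9]1.FC(F)(c1cc(NC(=S)Nc2cc(cc(c2)C(F)(F)F)C(F)(F)F)cc(C(F)(F)F)c1)F>>[C@@H:9]12[C@@H:4]([C@@H:7](C(=O)n3c(cc(o3)C)=O)[C@@H:6](C1)[CH:2]=[CH:8]2)c1ccoc1.FC(c1cc(C(F)(F)F)cc(NC(Nc2cc(cc(C(F)(F)F)c2)C(F)(F)F)=S)c1)(F)F`.

The reacting carbons of the substrate are C7 and C4, the two ends of its alkene. C7 carries one hydrogen and a carbonyl group. The carbon of that carbonyl group is bonded to a ring nitrogen. That nitrogen belongs to a five-membered ring, with an oxygen next to it and a ring carbonyl on its other side, and a methyl group sits on the ring carbon beside the oxygen. C4 carries one hydrogen and a furan ring. In the cyclopentadiene, the reacting ends are C9 and C6, each with one hydrogen and each bonded to the ring methylene carbon. C8 and C2 are the inner carbons of the diene. The diaryl thiourea has two nitrogens, each bearing an aryl ring with two trifluoromethyl groups, and it is drawn unchanged on both sides of the arrow.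

The reaction is a Diels-Alder reaction of an unsaturated carbonyl compound with a thiourea or squaramide beside it.

Now the bookkeeping. C4-C9 and C7-C6 are the two bonds that form, and no bond has to break outright. C7-C4, C9-C8 and C2-C6 each drop to a single bond, and C8-C2 becomes a double bond.

C4 and C7 carry different groups, which leaves some open questions. Do the two new bonds look alike at the saddle point, or is one of them shorter? And what do the bond orders there look like?

C4-C9 in the transition structure, 2.05 Å, is shorter than C7-C6, 2.42 Å. For scale, the finished bonds are C4-C9 at 1.57 Å at the path's end and C7-C6 at 1.58 Å at the product end of the path.

On to the bond orders. A note on terms: GFN2-xTB supplied the bond orders, of Wiberg's kind. The two new bonds carry C4-C9 with a bond order of 0.39 at the saddle point and C7-C6 with a bond order of 0.21. The alkene of the substrate has C7-C4 with a bond order of 1.38. Around the diene ring, the calculation gives C9-C8 with a bond order of 1.41, C8-C2 with a bond order of 1.39 and C2-C6 with a bond order of 1.52.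

Remaining questions: how high does the barrier lie, and where does the step finish in energy? Conventions come before any figure.

Counting starts at the starting minimum, with gas-phase electronic energy; at the start of the path the molecules lie together as one complex. The origin of energies and structures is the neural network potential OrbMol v2. The potential approximates ωB97M-V/def2-TZVPD. A small network taught on similar steps at the potential's target DFT level corrected both geometries and energies.

Computed for this arrangement, the step has an activation barrier of 20.3 kcal/mol. For the whole step, the calculation gives an energy change of -18.2 kcal/mol between the two end minima, the products lying together as one complex. The start is one located arrangement of the partners, in one conformer, which need not be the lowest. The drawing leaves out a hydrogen bond from a hydrogen on nitrogen of the diaryl thiourea to a carbonyl oxygen, present at all three points. The drawing leaves out a hydrogen bond from another hydrogen on nitrogen of the diaryl thiourea to a carbonyl oxygen, present at all three points. The carbonyl group on the alkene lies away from the diene (exo), and the other approach is not told here.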